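A: How high is the barrier of this step, and how far does the number differ from one level of theory to the next?

B: Start with the groups on the reacting atoms in `[H]/[N:6]=[C:9](\C)N.C[NH:1][CH:7](N)[CH3:8]>>C/[N:1]=[CH:7]\N.C[C:9](N)([NH2:6])[CH3:8]`. In the first molecule, C9 carries a methyl group and an amino group and is double-bonded to N6, which holds one hydrogen. In the second molecule, C7 carries an amino group, one hydrogen and the methyl carbon C8. Next to C7 stands N1, which bears a methyl group and the hydrogen H1.

Now compare the two sides. C8 has moved from C7 to C9, and H1 has moved from N1 to N6. Two bonds form, C9-C8 and N6-H1, and two break, C8-C7 and H1-N1. C7-N1 rises to a double bond, and C9-N6 drops to a single bond. That leaves `C/N=C\N` on one side, while `C[C:9]([CH3:8])(N)[NH2:6]` has two methyl groups and two amino groups on C9.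

The saddle point and the minima on both sides were optimised at B3LYP-D3(BJ)/def2-SVP, and at the saddle point the reacting atoms form a ring of six atoms. Every other level we look at is a single point on those geometries. Two questions are open. How high is the barrier at the level of the geometry? And how far from that number does each other level stand, and in which direction?

For the numbers, one convention applies: energies are given in electronic energy at B3LYP-D3(BJ)/def2-SVP in the gas phase, unless something else is named, and a barrier is counted from the separated molecules. The calculation gives a 58.9 kcal/mol barrier in electronic energy above the separated molecules at B3LYP-D3(BJ)/def2-SVP in the gas phase. For the two sides of the step there is a reaction energy in electronic energy between the separate, relaxed molecules of the two sides at B3LYP-D3(BJ)/def2-SVP in the gas phase that comes to 2.9 kcal/mol.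

Keep the basis set and take B3LYP/def2-SVP next. Here the saddle point stands at a 66.2 kcal/mol barrier in electronic energy above the separated molecules at B3LYP/def2-SVP//B3LYP-D3(BJ)/def2-SVP in the gas phase. The two sides are separated by a reaction energy in electronic energy between the separate, relaxed molecules of the two sides at B3LYP/def2-SVP//B3LYP-D3(BJ)/def2-SVP in the gas phase that comes to 3.6 kcal/mol. What is the shift? In electronic energy in the gas phase, the change from B3LYP-D3(BJ)/def2-SVP to B3LYP/def2-SVP//B3LYP-D3(BJ)/def2-SVP raises the barrier, counted from the separated molecules, by 7.3 kcal/mol.

Two further levels share one basis set, M06-2X/def2-TZVP and ωB97M-V/def2-TZVP. Take them one after the other. The first of the pair yields a 68.7 kcal/mol barrier in electronic energy above the separated molecules at M06-2X/def2-TZVP//B3LYP-D3(BJ)/def2-SVP in the gas phase. Beside it stands a reaction energy in electronic energy between the separate, relaxed molecules of the two sides at M06-2X/def2-TZVP//B3LYP-D3(BJ)/def2-SVP in the gas phase that comes to 2.1 kcal/mol. And its shift? In electronic energy in the gas phase, the change from B3LYP-D3(BJ)/def2-SVP to M06-2X/def2-TZVP//B3LYP-D3(BJ)/def2-SVP raises the barrier, counted from the separated molecules, by 9.8 kcal/mol.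

That leaves the second of the pair, which yields a 69.5 kcal/mol barrier in electronic energy above the separated molecules at ωB97M-V/def2-TZVP//B3LYP-D3(BJ)/def2-SVP in the gas phase. With it comes a reaction energy in electronic energy between the separate, relaxed molecules of the two sides at ωB97M-V/def2-TZVP//B3LYP-D3(BJ)/def2-SVP in the gas phase that comes to 2.6 kcal/mol. How large is the last shift? In electronic energy in the gas phase, the change from B3LYP-D3(BJ)/def2-SVP to ωB97M-V/def2-TZVP//B3LYP-D3(BJ)/def2-SVP raises the barrier, counted from the separated molecules, by 10.6 kcal/mol.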